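What happens in this step, and what should I allow for in its barrier when the kind of calculation changes?

Start with what sits at the reacting atoms in the drawing: `N#C[C:1]#[N+:5][O-:9].C[C:7](C)=[CH:6]Cl>>C[C:7]1(C)[C:1](C#N)=[N:5][O:9][C@@H:6]1Cl`. The step drawn here, read from left to right, is a 1,3-dipolar cycloaddition of a nitrile oxide to an alkene.

Take the nitrile oxide, `N#C[C:1]#[N+:5][O-:9]`, atom by atom. It is an open chain of five heavy atoms. C1 bears a cyano group and has no hydrogen. C1 is triply bonded to N5, and N5 is singly bonded to O9. N5 bears no further group; it carries a formal positive charge, and O9 carries a formal negative charge.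

Now the alkene, `C[C:7](C)=[CH:6]Cl`. Its double bond is C7-C6, and its two ends are different. C7 carries two methyl groups. C6 carries one hydrogen and one chlorine atom.

Two bonds form, and each joins an end of the nitrile oxide to an end of the alkene. C1-C7 forms between the carbon with the cyano group and the carbon with the two methyl groups. O9-C6 forms between the oxygen and the carbon with the chlorine. None of the drawn bonds breaks. C7-C6 drops to a single bond, and C1-N5, drawn as a triple bond, becomes a double bond. At the saddle point the reacting atoms form a ring of five atoms.

The product, `C[C:7]1(C)[C:1](C#N)=[N:5][O:9][C@@H:6]1Cl`, holds a new ring of five atoms and has no formal charges. In it C1 still bears the cyano group, C7 bears four carbons, and C6 bears hydrogen, chlorine, O9 and C7, drawn with a defined configuration.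

On geometries from B3LYP-D3(BJ)/def2-SVP throughout: electronic energies in the gas phase, with barriers from the separated molecules. This step's barrier is 19.1 kcal/mol at M06-2X/def2-TZVP and 15.8 kcal/mol at ωB97M-V/def2-TZVP: it moves by -3.3 kcal/mol. For that change the class's median is -3.1 kcal/mol over 1,453 steps computed alike; eight of ten lie between -3.7 kcal/mol and -2.2 kcal/mol; this step lies inside that span. What to allow for on a next step of this class computed alike: 0.9 kcal/mol around the barrier at M06-2X/def2-TZVP with the class's median added, as in eight of ten or more of these steps. This step's own sum, 16.0 kcal/mol, misses its barrier at ωB97M-V/def2-TZVP by 0.2 kcal/mol: within the allowance.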